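`C[S@H+:7][Si-:8](c1ccncc1)c1ccncc1`

On the sulfur atom S7 sit a methyl group and the hydrogen H7, and on the silicon atom Si8 sit two pyridine rings, each a six-membered ring with one nitrogen and each bound through the ring carbon opposite that nitrogen. The reaction as drawn is `C[S@H+:7][Si-:8](c1ccncc1)c1ccncc1>>C[S:7][SiH:8](c1ccncc1)c1ccncc1`. As drawn, from left to right, this step is a shift of a hydrogen from sulfur to silicon in the Lewis adduct of a silylene with a single thiol molecule, the second half of the insertion into the S-H bond, computed in the gas phase.

In the reactant, S7 has three bonds, to the methyl carbon, to H7 and to Si8, and it bears a formal positive charge. Its three partners are all different, and the drawing marks S7 as a stereocentre. Si8 also has three bonds, one to S7 and one to each ring carbon, and it bears a formal negative charge. The two formal charges therefore stand on directly bonded atoms, within one molecule. Between the two structures, the S7-H7 bond breaks and the Si8-H7 bond forms, in the same step, as H7 passes from sulfur to silicon. In the product, S7 has two bonds, to the methyl carbon and to Si8, while Si8 has four, to S7, to the former H7 and to the two ring carbons. The product carries no formal charge on any atom, and its silicon bears two identical rings.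

The structures are the gas-phase ones throughout, and a solvent model is laid on them in single-point calculations; barriers are heights above the reactant at its lowest located minimum; all barriers rest on electronic energies from B3LYP-D3(BJ)/def2-SVP. From the gas phase to a conductor-like polarizable continuum model of acetonitrile this step's barrier goes from 14.2 kcal/mol to 18.3 kcal/mol; that makes a shift of +4.1 kcal/mol. Looking at all 141 counted steps of this class, the shifts centre on a median of +3.7 kcal/mol, with eight of ten inside +2.8 kcal/mol to +4.6 kcal/mol; this step belongs to those counted and lies within that span. Where a further step of this class comes in, the barrier in the gas phase plus 3.7 kcal/mol serves as the estimate of the one in the conductor-like model of acetonitrile, in most cases within 0.9 kcal/mol, the span's greatest distance from the median; the margin tells how well the one medium's barrier can stand in for the other's, nothing on the continuum model's accuracy. This step's barrier by the rule is 14.2 kcal/mol plus 3.7 kcal/mol, which is 17.9 kcal/mol, while the conductor-like model of acetonitrile gives 18.3 kcal/mol, so that 0.4 kcal/mol lies between the two, inside the margin; the barrier in the gas phase, left as it is, lies 4.1 kcal/mol from the value computed in the conductor-like model of acetonitrile.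

How often such an estimate holds was counted on some computed cases of the class; for further cases it may hold less often.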